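`[CH3:6][CH:9]=[N+:8]=[CH-:2].C[C:7](C)=[NH:5]`

Let us put the bond changes on the board. C7-C2 forms, N5-H6 forms, and C6-H6 breaks. That is all the drawn structures demand in terms of making and breaking.

Now the molecules. One partner is `[CH3:6][CH:9]=[N+:8]=[CH-:2]`, a chain in which the methyl carbon C6 is bonded to C9, C9 to the positively charged N8, and N8 to the carbanionic end C2. The other partner is `C[C:7](C)=[NH:5]`, where C7 carries two methyl groups and a double bond to N5. The product is `C[C:7](C)(/[CH:2]=[N:8]\[CH:9]=[CH2:6])[NH2:5]`. In it C7 is bonded to C2, N5 carries the former H6 as part of an amino group, and C6 has become a terminal methylene end.

We can also follow the multiple bonds in the drawings. C7-N5 drops to a single bond. C9-C6 rises to a double bond. C9-N8 drops to a single bond. If we trace the reacting atoms round, C2, N8, C9, C6, H6, N5, C7 and back to C2, we count a ring of seven atoms at the transition state.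

So we have questions. Does the hydrogen travel while the carbon-carbon bond closes, or do these events come one after the other? Where on the path does the transition state lie? How high is the barrier?

Two conventions, then we walk. For every statement on bonding, by bond order is meant the Wiberg bond order in the IAO basis. For the energies, what follows is electronic energy at B3LYP-D3(BJ)/def2-SVP in the gas phase wherever nothing else is named, with each barrier counted from the complex of the two partners.

We start near the reactant end and look at where H6 stands between C6 and N5, and at the gap between C7 and C2. The calculation finds that at 2% of the stretch of the path in which the bonds change the electronic energy at B3LYP-D3(BJ)/def2-SVP in the gas phase is 14.2 kcal/mol above the complex of the two partners, with C7-C2 at 2.64 Å (bond order 0.05), N5-H6 at 1.88 Å (0.06), C6-H6 at 1.09 Å (0.86).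

Next we ask for the top of the path. The calculation places it such that the transition state comes at 26% of the stretch of the path in which the bonds change. The climb to it comes out as a barrier of 37.5 kcal/mol in electronic energy above the complex of the two partners at B3LYP-D3(BJ)/def2-SVP in the gas phase. On the same geometries, the second method gives a barrier of 41.5 kcal/mol in electronic energy above the complex of the two partners at ωB97M-V/def2-TZVP//B3LYP-D3(BJ)/def2-SVP in the gas phase.

What about the sequence of events? For the hydrogen's two bonds, the calculation shows that along the path C6-H6 and N5-H6 change together. For the carbon-carbon bond against the hydrogen's arrival on nitrogen, along the path N5-H6 changes before C7-C2.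

That leaves the product side, where the thing to look at is the gap between C7 and C2 and where H6 now stands. The calculation finds that at 76% of the stretch of the path in which the bonds change the electronic energy at B3LYP-D3(BJ)/def2-SVP in the gas phase is 4.5 kcal/mol above the complex of the two partners, with C7-C2 at 2.06 Å (bond order 0.68), N5-H6 at 1.01 Å (0.86), C6-H6 at 2.01 Å (0.04).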